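I start with what is drawn. The chloro member is `F[Si:2](F)(F)[CH2:3]/[CH:7]=[CH:5]/Cl>>F[Si:2](F)(F)[C@H:5](Cl)[CH:7]=[CH2:3]`. The methyl member is `C/[CH:5]=[CH:7]/[CH2:3][Si:2](F)(F)F>>C[C@H:5]([CH:7]=[CH2:3])[Si:2](F)(F)F`. Both have the same skeleton: silicon with its three fluorines sits on C3, and C3 is joined to C7, which is double-bonded to C5. In the product, the silicon sits on C5. Si2-C3 breaks and Si2-C5 forms. C3-C7 rises to a double bond, and C7-C5 drops to a single bond.

Now I find the one difference. It is the group on C5: chlorine in the chloro member, a methyl group in the methyl member. C5 gains the bond to silicon, and the varied group stands directly on that atom. That is settled. What does this one swap do to the barrier? What does it do at the transition state, at C5 and at the bonds that change there?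

I need a common footing for the energies. What follows is electronic energy at ωB97M-V/def2-TZVP on geometries from B3LYP-D3(BJ)/def2-SVP in the gas phase wherever nothing else is named, with each barrier counted from the reactant at its lowest located minimum.

I take the barrier now. Going from the methyl member to the chloro member raises the barrier in electronic energy above the reactant at its lowest located minimum at ωB97M-V/def2-TZVP//B3LYP-D3(BJ)/def2-SVP in the gas phase by 3.0 kcal/mol, from 47.2 kcal/mol to 50.2 kcal/mol.

Next come the transition states. Charges are IAO charges and bond orders are Wiberg bond orders in the IAO basis, at B3LYP-D3(BJ)/def2-SVP.

The varied group stands on C5. The bond to ask about is Si2-C5, and I set it beside Si2-C3. How do the two compare in the chloro member? At the transition state of the chloro member, Si2-C3 is further along than Si2-C5.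

I widen the view to both members. The two members are about the same in the mean share of their change in bond order that the two forming and breaking bonds have made, the charge on Si2 and the synchronicity, all at the transition state. Where do the saddle points lie on the path? The transition state is central in both members.

Now I go to the atom that carries the change. What charge sits on C5? The charge on C5 at the transition state of the methyl member, -0.29 e, is more positive than that at the transition state of the chloro member, -0.33 e.

I move along to the other end of the migrating silicon, at C3. The methyl member shows -0.48 e on C3 at the transition state of the methyl member. The chloro member shows -0.46 e on C3 at the transition state of the chloro member.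

Where does each step end? I take the methyl member, which comes to a reaction energy of 3.8 kcal/mol in electronic energy between the separate, relaxed molecules of the two sides at ωB97M-V/def2-TZVP//B3LYP-D3(BJ)/def2-SVP in the gas phase for the methyl member. I note the chloro member beside it, which comes to a reaction energy of 4.8 kcal/mol in electronic energy between the separate, relaxed molecules of the two sides at ωB97M-V/def2-TZVP//B3LYP-D3(BJ)/def2-SVP in the gas phase for the chloro member.

I finish with one more look at the two barriers. The barrier in electronic energy above the reactant at its lowest located minimum at B3LYP-D3(BJ)/def2-SVP in the gas phase for the methyl member, 47.1 kcal/mol, is lower than that for the chloro member, 50.8 kcal/mol.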